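At the transition state of this step, which has come further, the bond that breaks or the bond that forms, and how high is the climb?

The step as drawn is `C[C:2]([O:4][CH2:5][C:9](C1CC1)=[CH2:8])=[S:6]>>C[C:2](=[O:4])[S:6][CH2:8][C:9](C1CC1)=[CH2:5]`.

As drawn, from left to right, this step is a [3,3] rearrangement of an O-allylic thiono compound to the S-allylic thiolo compound, drawn as one step.

On the left, C2 carries a methyl group, a double bond to S6 and a single bond to O4. O4 is joined to the methylene carbon C5, and C5 to C9, which bears a three-membered ring and a double bond to the methylene end C8. On the right, S6 links C2 to C8. One bond forms, S6-C8, and one breaks, O4-C5. C2-O4 rises to a double bond and S6-C2 drops to a single bond. C9-C8 drops to a single bond and C5-C9 rises to a double bond. The three-membered ring stands on C9, the central carbon of the three-carbon unit.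

How long are the two reacting bonds at the saddle point, and how far has each come? The ends of the path give the yardstick: the reactant has O4-C5 measuring 1.45 Å at the reactant end of the path, and the product has S6-C8 measuring 1.84 Å at the product end of the path. The reacting atoms form a ring of six atoms in a chair shape, with S6-C8 at 2.62 Å and O4-C5 at 1.90 Å at the transition state.

The bond orders are of Wiberg's kind, in the IAO basis and the charges are IAO charges, at B3LYP-D3(BJ)/def2-SVP. The saddle point has S6-C8 with a bond order of 0.27 at the transition state and O4-C5 with a bond order of 0.43. S6-C8 has covered 28% of the way to its product bond order, and O4-C5 has covered 51% of the way to its product bond order. At the transition state, O4-C5 is further along than S6-C8.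

Where between reactant and product does this point lie? On average the two forming and breaking bonds stand at 40% of their change in bond order at the transition state, with a synchronicity of 0.70 at the transition state. This is an early transition state, and along the path the bonds change in one stage.

What happens to the charge on O4 as O4-C5 breaks? The calculation has O4 with a charge of -0.30 e at the reactant end of the path and O4 with a charge of -0.40 e at the transition state.

Now the energies: the level is ωB97X-D/def2-SVP//B3LYP-D3(BJ)/def2-SVP in the gas phase, the energies are given in free energy (harmonic, 1 M) and a barrier is counted from the minimum at the reactant end of the path, unless something else is named. The step has a barrier that comes to 34.2 kcal/mol in free energy (harmonic, 1 M) above the minimum at the reactant end of the path at ωB97X-D/def2-SVP//B3LYP-D3(BJ)/def2-SVP in the gas phase. It ends with a -13.4 kcal/mol reaction energy in free energy (harmonic, 1 M) between the minima at the two ends of the path at ωB97X-D/def2-SVP//B3LYP-D3(BJ)/def2-SVP in the gas phase.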